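Student: Which bonds have to be made and broken in `CC(=O)[N-:2]/[N+:9](C)=[N:6]/C.C[C:4]([N+](=O)[O-])=[CH2:7]>>CC(=O)[N:2]1[N:9](C)[N:6](C)[C@@:4](C)([N+](=O)[O-])[CH2:7]1`?

Tutor: Two bonds have to be made, N6-C4 and N2-C7, and no bond breaks outright, while N6-N9 and C4-C7 each drop to a single bond. As drawn, from left to right, this step is a 1,3-dipolar cycloaddition of an azimine to an alkene. Take the molecules in turn. The azimine on the left is an open chain of three nitrogens, N2, N9 and N6. N2 is the negative end of that chain: it carries a formal minus charge and an acetyl group. N9, the middle atom, carries a formal plus charge and a methyl group, and it is double-bonded to N6, which carries a methyl group of its own. The alkene partner has its double bond between C4 and C7. C4 carries a methyl group and a nitro group, and C7 is a methylene end with two hydrogens. On the right stands one molecule, a five-membered ring of N2, N9, N6, C4 and C7. Each ring nitrogen has three single bonds, and the formal charges on N2 and N9 are gone. C4 is a stereocentre in the product, with one configuration drawn.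

All energies are electronic energies in the gas phase; each reaction energy is taken between the separate, relaxed molecules of the two sides; only the level of the energy changes: the geometries are those of B3LYP-D3(BJ)/def2-SVP. At B3LYP-D3(BJ)/def2-SVP this step's reaction energy is -48.9 kcal/mol; at B3LYP-D3(BJ)/def2-TZVP it is -37.5 kcal/mol; the shift is +11.4 kcal/mol. Within the class, over 232 counted steps, the median shift is +10.0 kcal/mol, with eight of ten between +8.5 kcal/mol and +11.5 kcal/mol; this step, one of those counted, lies inside that span. Given a further step of the class, the class's rule gives its reaction energy at B3LYP-D3(BJ)/def2-TZVP as the one at B3LYP-D3(BJ)/def2-SVP plus 10.0 kcal/mol, allowing 1.5 kcal/mol, as far as that span reaches from the median; that margin is on the change of level alone. Worked on this step, -48.9 kcal/mol plus 10.0 kcal/mol makes -38.9 kcal/mol; at B3LYP-D3(BJ)/def2-TZVP the calculation gives -37.5 kcal/mol; 1.4 kcal/mol apart, inside the margin. This step's reaction energy is better taken from ωB97M-V/def2-TZVP, which on the same geometries gives -49.9 kcal/mol.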